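The starting molecule is an amidine whose central carbon carries an imine nitrogen, an amino group and an enediol chain ending in a methyl group; in the product the amino group sits on the methyl-bearing carbon, next to a hydroxy-substituted ketenimine: `[H]/[N:5]=[C:1](/[C:2](O)=[C:3](/C)O)[NH2:9]>>C[C:3](O)([C:2](O)=[C:1]=[NH:5])[NH2:9]`. One bond forms, C3-N9, and one bond breaks, C1-N9.

Atom by atom, the IAO charge, at B3LYP-D3(BJ)/def2-SVP, in e at the reactant end of the path, then at the transition state, then at the product end: C3 0.14, 0.38, 0.34; C2 0.13, -0.09, 0.06; C1 0.25, 0.18, 0.11; N9 -0.48, -0.42, -0.57; N5 -0.54, -0.58, -0.37. C2 is the hydroxy-bearing carbon in the middle of the chain, bonded to the amidine carbon on one side and to the methyl-bearing carbon on the other; C2 is more negative at the transition state than at either end of the path: by 0.22 e than at the reactant end, by 0.15 e than at the product end. C3 is that methyl-bearing carbon, which also holds a hydroxy group and receives the amino nitrogen; on the way to the transition state C3 has become more positive by 0.24 e: the largest such shift among the labelled atoms.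

The Wiberg bond orders (IAO basis, at B3LYP-D3(BJ)/def2-SVP) of the bonds that change, again at the reactant end of the path, the transition state and the product end: C3-N9 0.01, 0.45, 1.00; C1-N9 1.22, 0.88, 0.01; C2-C3 1.64, 1.06, 0.94; C2-C1 1.01, 1.31, 1.71; C1-N5 1.68, 1.66, 2.06. The amino nitrogen N9 is the atom common to the new bond and the broken one, and with C1, C2 and C3 it makes up the four-membered ring of the transition state; of the bonds that form or break, C3-N9, which forms, has come furthest at the transition state, 45% of its change in bond order, and C1-N9, which breaks, least, 28%. A synchronicity of 1 would mean that the bonds that form or break (C3-N9 and C1-N9) have all gone through the same share of their change in bond order at the transition state; it is 0.77, and the bonds that only change their order are not counted in it. Added up over the changing bonds that end at one atom, the Wiberg orders at the reactant end of the path, at the transition state and at the product end come to: C2 (C2-C3 and C2-C1): 2.65, 2.37, 2.65, lowest at the transition state; C3 (C3-N9 and C2-C3): 1.65, 1.51, 1.94, lowest at the transition state. Where a labelled atom with two or more changing bonds is more negative at the transition state than at either end of the path, the sum of these bonds' orders is lowest at the transition state, by 0.10 or more against both ends, in 95 of every 100 such atoms in the steps computed for this set as this one was, neither lowest nor highest by that much in 5, and highest in 0; C2 belongs to the 95 with the lowest sum at the transition state. For this migration of the amino group along the carbon chain the calculation gives a barrier in electronic energy above the minimum at the reactant end of the path at ωB97M-V/def2-TZVP//B3LYP-D3(BJ)/def2-SVP in the gas phase that comes to 65.5 kcal/mol.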